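`C1CCN(CCCOc2nc3c(s2)CCC[C:1]3=[O:6])CC1.[RuH:5]<-1<-2<-3<-4<-5<-6(<-[cH]7[cH]5[cH]1[cH]4[cH]3[cH]72)[O]CC[NH:3]6C`

The organic partner is a ketone. Its carbonyl carbon C1 sits in a six-membered carbocycle fused to a thiazole ring, and the thiazole carries an alkoxy chain ending in a piperidine ring. This ketone lies beside a ruthenium complex, and the step runs as follows: `C1CCN(CCCOc2nc3c(s2)CCC[C:1]3=[O:6])CC1.[RuH:5]<-1<-2<-3<-4<-5<-6(<-[cH]7[cH]5[cH]1[cH]4[cH]3[cH]72)[O]CC[NH:3]6C>>C1CCN(CCCOc2nc3c(s2)CCC[C@@H:1]3[OH:6])CC1.[Ru:5]1<-2<-3<-4<-5<-6([O]CC[N:3]1C)<-[cH]1[cH]2[cH]3[cH]4[cH]6[cH]15`

The step is a transfer of two hydrogens, one from ruthenium and one from nitrogen, to a carbonyl group. By the drawing, C1-H5 and O6-H3 form while Ru5-H5 and N3-H3 break. At the start Ru5 carries benzene and an amino alkoxide; the hydride H5 sits on Ru5, and the proton H3 sits on N3, the ligand nitrogen that also carries a methyl group and is bonded to Ru5. Together with C1 and O6, these atoms make up a six-membered ring of moving partners. In the final form C1 carries the former H5 and is a stereocentre, O6 carries the former H3 as an alcohol, and N3 remains on Ru5 with its methyl group. OrbMol v2 (a neural network potential) supplied coordinates and energies. The aromatic ring on C1 faces the ring ligand of Ru5, and the opposite arrangement was not computed.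

The forecaster was given the drawing, the kind of step, the method and a note on the starting form, and no number. The forecaster pictured the hydride and the proton crossing a six-membered ring in a single concerted step, with O6 already hydrogen-bonded to H3 in the starting form, and it judged that this pre-organised pair kept the barrier low. It reasoned that the electron-rich metal, bound to an alkoxide, made the hydride a strong donor. It also reasoned that conjugation with the thiazole ring made C1 only moderately electrophilic, and that the ring position of C1 added slight hindrance. It expected a stabilising contact between the thiazole and benzene rings to persist to the top of the barrier. It expected the hydride to lead, with H3 moving late or only beginning to shift, and it placed the top of the barrier early to central in the hydride motion, with the metal-hydride bond stretched only modestly and the hydride still far from C1. It judged the step slightly uphill: losing the carbonyl conjugation and leaving an unsaturated metal with an amido nitrogen carried a cost, which the new carbon-hydrogen and oxygen-hydrogen bonds, hydrogen bonding from the alcohol and donation from nitrogen to the metal only partly repaid.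

OrbMol v2 imitates ωB97M-V/def2-TZVPD, and a small network trained at this level on similar steps corrected its electronic energies. At the start and at the end the two drawn molecules make up one complex. The zero is the starting form, with gas-phase electronic energy. The step climbs an activation barrier of 14.7 kcal/mol. The start is one located arrangement of the partners, in one conformer, which need not be the lowest. For the barrier the guess came to 8.0 kcal/mol, 6.7 kcal/mol too low. The second minimum sits 3.8 kcal/mol above the first, and the guess for the end minus the start, 3.0 kcal/mol, ended up 0.8 kcal/mol too low. The profile also has a barrier that comes to 10.9 kcal/mol for the way back. The electronic energies hold no zero-point energy, and a hydrogen moves in this step.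

The geometry of the moving atoms comes next. At the saddle point the hydride lies nearer to carbon than to the metal but still bridges both, and the proton is on the move. C1-H5 is 1.20 Å at the top of the barrier, and for C1-H5 in the transition state the guess came to 1.58 Å, 0.38 Å too long. Ru5-H5 measures 1.96 Å at the top of the barrier, and for Ru5-H5 in the transition state the guess stood at 1.71 Å, 0.25 Å too short. On the proton side, at the top of the barrier N3-H3 is 1.15 Å, and at the top of the barrier O6-H3 is 1.36 Å. The angle Ru5-H5-C1 measures 148° at the top of the barrier, and the angle N3-H3-O6 measures 170° at the top of the barrier. At the top of the barrier Ru5-N3 reads 2.11 Å, and at the top of the barrier O6-C1 measures 1.33 Å. Bond lengths at the start and the end are left out, as too few were checked. The path runs through to the alcohol, and it is less sure that no ion pair, with the hydride alone moved, lies on the way behind a saddle point of its own.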